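`c12ccc(C)cc2[o:5][c:3]([C:9]([NH:6][c:2]2[nH:4]nn[n:7]2)=[O:8])cc1=O`

Start at the methyl group on the benzene ring, cross into the fused ring with its ketone, and stop at C3, the ring carbon bonded to ring oxygen O5. From C3 the chain steps out to carbonyl carbon C9, which holds O8, and on to N6, which holds H6 and tetrazole carbon C2. H4 sits on the ring nitrogen next to C2. The moving part is C9-N6. What happens here is a turn about the carbon-nitrogen bond in an N-aryl amide. Start and end share this one drawing, with every bond kept. Behind both geometries and energies stands OrbMol v2 (a neural network potential).

The forecaster read the start as the usual secondary amide arrangement, with C2 on the oxygen side and H6 pointing away from O8, and the end as the less favoured form, with C2 turned toward C3. It pictured the tetrazole lying almost flat against the amide in the start, letting H4 reach O8 in a hydrogen-bonded ring while H6 made a weak contact with O5. Rotation, it reasoned, would break that hydrogen bond early and remove the overlap between the N6 lone pair and the carbonyl, though the electron-poor tetrazole, already pulling on that lone pair, would bring the barrier below that of a simple amide, with the electron-poor chromone acyl group pushing slightly the other way and the lost hydrogen bond adding to the cost. The end form, it judged, paid the normal penalty for this amide geometry, lost the hydrogen bond and suffered crowding between the tetrazole and the chromone side, repaid only in part by a weak contact of H4 with O5 and some twisting. At the saddle it had C9-N6 giving up its partial double bond character and stretching almost to a single bond, held slightly short by the electron-poor acyl carbon.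

Numbers mean gas-phase electronic energy, measured from the starting minimum. The computation yields a 23.5 kcal/mol barrier. One starting conformer lies behind the barrier. For the barrier the guess stood at 18.0 kcal/mol, 5.5 kcal/mol too low. Counted from the start, the final form is 10.5 kcal/mol higher. That leaves 13.0 kcal/mol for the reverse step. On the end minus the start the forecaster offered 8.0 kcal/mol, which is 2.5 kcal/mol too low. The potential approximates ωB97M-V with def2-TZVPD.

On to the geometry. C9-N6 stands at 1.44 Å at the saddle, against 1.36 Å in the form it leaves and 1.38 Å in the form it reaches. The guess for the axis at the saddle point, 1.43 Å, lay 0.01 Å too short. C9-C3 keeps the value 1.50 Å from start to end. C2 and H6 trade places: C2 is on the side of O8 in the form it leaves, H6 in the form it reaches. At the transition state the torsion O8-C9-N6-H6 comes to 67°; it is about 180° in the form it leaves and about 10° in the form it reaches. In the form it leaves the torsion O8-C9-N6-C2 is about 0°, at the saddle point -66°, in the form it reaches about -170°. At the transition state both groups on N6 lean toward O8, one on each face of the carbonyl plane. At the saddle point the total of the bond angles around N6 comes to about 340°; it is 360° in the form it leaves and 360° in the form it reaches.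

Contacts next. At the transition state the distance H4···O8 is 3.3 Å; it is 2.2 Å in the form it leaves and 4.2 Å in the form it reaches. At the saddle point the contact H6···O5 is 3.3 Å; it is 2.2 Å in the form it leaves and 3.7 Å in the form it reaches.

Last, the neighbours of the axis. N6-C2 turns as well on the way. The tilt about N6-C2, counted from flat, reads about 30° at the saddle, against about 0° in the form it leaves and about 40° in the form it reaches. The group joined through C3-C9 turns as well. Only one of the two paths over the top was calculated.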